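As drawn in `C[N:9]=[N+:3]=[N-:7].CCOC(=O)C[C:5]#[CH:1]>>CCOC(=O)C[c:5]1[n:7][n:3][n:9](C)[cH:1]1`, a methyl group sits on N9 of methyl azide, and the other end of the azide, N7, carries no group. Between them stands N3, which has the positive formal charge, while N7 has the negative one. The partner is a terminal alkyne whose triple bond joins C1 and C5. C1 bears a hydrogen. C5 bears a methylene carbon, and that methylene carbon is bonded to the carbonyl carbon of an ethyl ester group. Each molecule brings two reacting ends: N9 and N7 on the azide, C1 and C5 on the alkyne. Two bonds form between the molecules: N9-C1 joins the methyl-bearing nitrogen to the hydrogen-bearing carbon, and N7-C5 joins the terminal nitrogen to the carbon with the methylene group. No bond breaks apart. In the same step, the triple bond C1-C5 and the azide's bonds N9-N3 and N3-N7 give up bond order. What is new in the product is a ring of five atoms, made of N9, N3, N7, C5 and C1, with no formal charge on any atom; in it N9 carries the methyl group, C5 the methylene carbon, C1 its hydrogen, and N7 no group.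

We have computed 37 reactions of this reaction's class ourselves and counted them into a card (a summary in numbers, counted over reactions of one class); as drawn, each of them is a 1,3-dipolar cycloaddition of an azide to an alkyne; all of them pair an azide with a terminal alkyne; of each the card counts the path that bonds the substituted carbon of the alkyne to the terminal nitrogen of the azide. From member to member of the card the group on the azide's nitrogen and the group on the methylene carbon beside a terminal triple bond change; as drawn they differ in nothing else. Measured from the separated molecules, every barrier here is an electronic energy at ωB97M-V/def2-TZVP//B3LYP-D3(BJ)/def2-SVP in the gas phase. With 19.4 kcal/mol as their median, eight of ten of the card's barriers fall between 17.6 kcal/mol and 20.5 kcal/mol. For a member left out, the estimate by the others' median lies 0.8 kcal/mol from its calculated barrier on the mean; it comes within two kcal/mol for 89% of the members. For this reaction the estimate, the median of the other members, is 19.4 kcal/mol. Computed, this reaction's barrier comes to 19.5 kcal/mol. This reaction's barrier falls inside the span of eight of ten of the card's barriers. The estimate missed by 0.1 kcal/mol, too low; that is smaller than the card's mean error of 0.8 kcal/mol. At the saddle point, N9-C1: between 2.15 Å and 2.21 Å in eight of ten of the card's reactions, 2.18 Å by the card's estimate, 2.18 Å in the calculation; N7-C5: between 2.17 Å and 2.24 Å in eight of ten of the card's reactions, 2.20 Å by the card's estimate, 2.21 Å in the calculation. The two forming bonds are equally long to within 0.03 Å, in the estimate and in the calculation.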